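Every bond survives this step, and the start and the end carry one and the same drawing: `[cH:6]1ssc2c([c:10]([n:9](-[c:4]3[cH:1]cc(OC)c[c:2]3[O:7]C)[c:5]-21)=[O:8])NC(=O)c1sccc1`. A benzene ring bearing two methoxy groups is attached through N9-C4 to the nitrogen of a five-membered lactam ring, and that ring shares an edge with a second five-membered ring holding two adjacent sulfur atoms. The source of both geometries and energies is OrbMol v2 (a neural network potential). The single bond N9-C4 is the part that moves, with the benzene ring turning against the fused pair of rings. What happens here is a biaryl-type turn through the plane. C5 and C10 are the ring neighbours of N9, C1 and C2 the ring neighbours of C4, and these four atoms frame the motion. Around N9-C4, C5 belongs to a fused ring, C10 bears a carbonyl oxygen, C2 bears a methoxy group and C1 bears a hydrogen. Further out, an amide nitrogen on the carbon beside C10 leads through a carbonyl group to a thiophene ring, and the second methoxy group sits on the benzene carbon opposite C4; both lie well away from the turning bond.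

The drawing gives no angle, and it leaves several matters open. How far does the turn carry the two ring systems toward one plane, and which neighbours meet on the way? How tight do the contacts become, does the turning bond stretch, and what does the passage cost in energy? Do the two ends differ?

Take the geometry first. At the transition state the twist about N9-C4 comes to 4°; it is about 80° at the start and about 80° at the end. At the transition state C5 faces C1 and C10 faces C2. A second flat form, C5 beside C2, was left out. The torsion angle C5-N9-C4-C2 measures 174° at the transition state. H6 rides on the carbon bonded to C5 and H1 on C1, while O8 is the carbonyl oxygen on C10 and O7 the methoxy oxygen on C2. Where C5 passes C1, the nearest approach is H6···H1 at 1.80 Å. At the saddle point, where C10 meets C2, O8···O7 is down to 2.49 Å. The atoms at the hinge tell the rest of the shape. N9-C4 runs from 1.42 Å at the start to 1.44 Å at the saddle point and to 1.42 Å at the end. At the saddle point the angle N9-C4-C1 comes to 119°; it is 121° at the start and 121° at the end. The potential imitates ωB97M-V in def2-TZVPD. Energy now takes over from geometry. The zero is the starting form, in gas-phase electronic energy. The path of the turn crosses a saddle point 21.5 kcal/mol above the start. One starting conformer lies behind the barrier. The end minus the start is 0.1 kcal/mol, too little to call one the lower.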